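What can be read before any energy is known? The nitrile oxide `O=[N+]([O-])c1cccc([C:8]#[N+:3][O-:1])c1` has its carbon C8 joined to an aryl ring, and that ring carries a nitro group in the meta position. At the other end of the dipole stands O1, bonded to N3. The alkene `O=C[C:9](Cl)=[CH2:4]` is lopsided as drawn: C9 bears a chlorine and an aldehyde group, while C4 is a bare methylene.

Which pairings are open? Two ends meet two ends, so there are two ways to close a five-membered ring. In one, the substituted carbon ends up bonded to carbon: `O=[N+]([O-])c1cccc([C:8]#[N+:3][O-:1])c1.O=C[C:9](Cl)=[CH2:4]>>O=C[C@@:9]1(Cl)[C:8](c2cccc([N+](=O)[O-])c2)=[N:3][O:1][CH2:4]1`. Here C8-C9 forms and O1-C4 forms. In the other, the substituted carbon ends up bonded to oxygen: `O=[N+]([O-])c1cccc([C:8]#[N+:3][O-:1])c1.O=C[C:9](Cl)=[CH2:4]>>O=C[C@@:9]1(Cl)[O:1][N:3]=[C:8](c2cccc([N+](=O)[O-])c2)[CH2:4]1`. Here C8-C4 forms and O1-C9 forms. On either path C9-C4 drops to a single bond and C8-N3 drops to a double bond. The drawings fix the connections and say nothing of the heights. Two things must therefore be found: how high each barrier stands, and how far each new bond has come at its transition state.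

What might one guess from the structures alone? The forecaster reasoned that the two partners were both electron-poor and that the ends of the alkene would decide the regiochemistry. The forecaster argued that the aryl-bearing C8 should bond at the open methylene C4 to keep the aryl ring away from the chlorine and the aldehyde. The forecaster thought that the aldehyde would make C4 the electrophilic end of the alkene. The forecaster mistakenly reasoned that an attack of O1 on the bare methylene would be electronically mismatched, when in fact it pairs the nucleophilic end of the nitrile oxide with the electrophilic end of the alkene. The forecaster judged that the two electron-withdrawing groups would blunt the supposed electronic preference and that a gap would remain. The forecaster expected that the substituted carbon at oxygen path would have the lower barrier.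

The level is ωB97M-V/def2-TZVP//B3LYP-D3(BJ)/def2-SVP in the gas phase, the energies are given in electronic energy and a barrier is counted from the separated molecules, unless something else is named. As to the order of the two paths, the blind forecast that the substituted carbon at oxygen path would have the lower barrier holds: the barrier in electronic energy above the separated molecules at ωB97M-V/def2-TZVP//B3LYP-D3(BJ)/def2-SVP in the gas phase on the substituted carbon at carbon path, 11.3 kcal/mol, is higher than that on the substituted carbon at oxygen path, 10.2 kcal/mol. On the size of the separation, The blind forecast of 3.0 kcal/mol for the gap by which the substituted carbon at oxygen path would lie below the other, both barriers taken in electronic energy above the separated molecules at ωB97M-V/def2-TZVP//B3LYP-D3(BJ)/def2-SVP in the gas phase, came out 1.9 kcal/mol too large, which counts as a hit.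

What stands for the fork as a whole? The substituted carbon at oxygen path is favoured over the substituted carbon at carbon path, of the paths computed, and the barrier in electronic energy above the separated molecules at ωB97M-V/def2-TZVP//B3LYP-D3(BJ)/def2-SVP in the gas phase of the substituted carbon at oxygen path lies 1.1 kcal/mol below that of the substituted carbon at carbon path.

An energy gap leaves open how each path reaches its saddle point, so the bonds come next. By bond order is meant the Wiberg bond order in the IAO basis, by charge the IAO charge, at B3LYP-D3(BJ)/def2-SVP. How far along are the two saddle points? The transition state is early in both paths. That still has to be checked bond by bond. On the path joining C8 to C9, C8-C9 stands at 26% of its change in bond order at the transition state of the substituted carbon at carbon path, and O1-C4 stands at 37% of its change in bond order. The rival path answers the same question: C8-C4 stands at 33% of its change in bond order at the transition state of the substituted carbon at oxygen path, and O1-C9 stands at 15% of its change in bond order. Can an order of the two bonds be stated for that second path? At the transition state of the substituted carbon at oxygen path, O1-C9 is less advanced than C8-C4.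

What charges do the reacting atoms carry? For the oxygen end of the dipole, the charge on O1 at the transition state of the substituted carbon at carbon path, -0.28 e, and that at the transition state of the substituted carbon at oxygen path, -0.28 e, are about the same. The carbon end of the dipole carries a charge of 0.06 e on C8 at the transition state of the substituted carbon at carbon path, and on the rival path a charge of 0.04 e on C8 at the transition state of the substituted carbon at oxygen path. The alkene carbons have still to be looked at. The calculation assigns a charge of -0.10 e on C9 at the transition state of the substituted carbon at carbon path, beside a charge of -0.19 e on C4. The same two atoms on the rival path carry a charge of -0.04 e on C9 at the transition state of the substituted carbon at oxygen path and a charge of -0.28 e on C4.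

What of the two products, once the rings are closed? The reaction energy in electronic energy between the separate, relaxed molecules of the two sides at ωB97M-V/def2-TZVP//B3LYP-D3(BJ)/def2-SVP in the gas phase on the substituted carbon at oxygen path, -52.1 kcal/mol, is lower than that on the substituted carbon at carbon path, -46.1 kcal/mol.

And what do the same two barriers come to at the level used for the geometries? The barrier in electronic energy above the separated molecules at B3LYP-D3(BJ)/def2-SVP in the gas phase on the substituted carbon at carbon path, 7.8 kcal/mol, is higher than that on the substituted carbon at oxygen path, 4.6 kcal/mol.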